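`CC/[N:1]=[CH:6]/[N:7](C)[C:9](C)=O`

An ethyl group on N1, one hydrogen on C6, and on N7 a methyl group and an acetyl group: these are the groups at the reacting atoms of `CC/[N:1]=[CH:6]/[N:7](C)[C:9](C)=O>>CC[N:1](/[CH:6]=[N:7]/C)[C:9](C)=O`.

The step drawn here, read from left to right, is a 1,3-shift of an acyl group between the two nitrogens of an amidine.

What does the reactant hold? N1 is doubly bonded to C6, and its other bond goes to the ethyl group. C6 bears its hydrogen and is singly bonded to N7. N7 has three single bonds, to C6, to its methyl carbon and to C9. C9 is the carbonyl carbon of the acetyl group, and it bears a methyl group and a doubly bonded oxygen. No atom in the drawing carries a formal charge.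

How far apart are the two ends of the change? C9 and N1 are unbonded in the reactant, and the path between them runs over N7 and C6. Both sides of the arrow hold six carbons, two nitrogens and one oxygen, so the step is a rearrangement of one molecule.

Which bonds change at C9? C9-N1 forms and C9-N7 breaks. The methyl group and the oxygen on C9 stay as drawn.

Which bonds change in the chain of the two nitrogens? N7-C6 rises to a double bond, and C6-N1 drops to a single bond. The hydrogen on C6, the ethyl group on N1 and the methyl group on N7 keep their places.

What is new in the product? N1 now bears the acetyl group beside its ethyl group, with three single bonds in all, and N7 bears its methyl group and the new double bond to C6.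

In this class one molecule passes through the saddle point; level, geometries and harmonic frequencies: B3LYP-D3(BJ)/def2-SVP, gas phase; both barriers count from the reactant at its lowest located minimum.

Added here is the change in zero-point energy, the energy that a molecule's vibrations keep even at absolute zero.

This reaction's barrier: 40.8 kcal/mol in electronic energy, 38.9 kcal/mol with zero-point energy; the correction is -1.9 kcal/mol.

Four in five of 59 counted reactions of the class show a correction from -2.0 kcal/mol to -1.4 kcal/mol, median -1.7 kcal/mol.

Taking 1.7 kcal/mol off the electronic barrier of each of these reactions gave the one with zero-point energy to within 0.3 kcal/mol in at least four cases in five: the margin to keep.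

Here: 40.8 kcal/mol less 1.7 kcal/mol leaves 39.1 kcal/mol, against 38.9 kcal/mol computed: 0.2 kcal/mol apart, inside the margin.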